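Note to self, read the drawing for what sits where: `FC(F)(F)/[CH:3]=[CH:4]/[CH:2]=[CH:8]/CCC/[CH:5]=[CH:6]/F>>FC(F)(F)[C@@H:3]1[C@@H:6](F)[C@@H:5]2CCC[C@@H:8]2[CH:2]=[CH:4]1`. C3 carries the trifluoromethyl group and C6 carries the fluorine, while C4 and C2 carry only hydrogen. A three-carbon tether links C8 to C5. C3, C4, C2 and C8 make up the conjugated pair of double bonds, and C5 and C6 are the separate double bond at the far end of the tether. The step drawn here, read from left to right, is an intramolecular Diels-Alder reaction. As drawn, C8-C5 and C3-C6 form. C2-C4 rises to a double bond, and C8-C2, C4-C3 and C5-C6 each drop to a single bond. The product has a six-membered ring fused to a five-membered ring.

Now the forecaster's reasoning from these structures alone. The forecaster reasoned that the electrons shift in a single cyclic array, and it expected one stage with no intermediate. The tether should hold C8 and C5 near each other, so C8-C5 was expected to change ahead of C3-C6. The trifluoromethyl group on C3 should let C3-C6 lag on the same path. The forecaster judged that the two substituents give little activation, and it guessed a value for the barrier from that. The transition state was expected to sit central between reactant and product.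

Now the path itself. What follows is electronic energy at B3LYP-D3(BJ)/def2-SVP in the gas phase, with each barrier counted from the minimum at the reactant end of the path, wherever nothing else is named. By bond order is meant the Wiberg bond order in the IAO basis, by charge the IAO charge. The two bonds to watch are C8-C5 and C3-C6: 4% into the stretch of the path in which the bonds change, the electronic energy at B3LYP-D3(BJ)/def2-SVP in the gas phase stands at 12.7 kcal/mol above the minimum at the reactant end of the path; C8-C5 is 2.64 Å long (bond order 0.06), C3-C6 is 2.63 Å long (0.06).

Where does the transition state lie? The transition state lies at 44% of the stretch of the path in which the bonds change. The blind forecast that the transition state would be central does not hold: early or late is judged here by the bond orders: on average the two forming bonds have come 36% of their way at the transition state (early under 40%, late over 60%), which makes it early; the place on the way, in per cent of the stretch, is a second measure.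

And do C8-C5 and C3-C6 change together or one after the other? The blind forecast that C8-C5 would change before C3-C6 along the path does not hold: along the path C8-C5 and C3-C6 change together. C8-C5 reaches half of its change at 53% of the stretch of the path in which the bonds change; C3-C6 reaches half of its change at 53% of that stretch. As for the overall form of the path, the blind forecast that the path would run in one stage holds: along the path the bonds change in one stage.

How high is the barrier? The calculation gives a barrier of 28.1 kcal/mol in electronic energy above the minimum at the reactant end of the path at ωB97M-V/def2-TZVP//B3LYP-D3(BJ)/def2-SVP in the gas phase. Beside it stands a barrier of 22.8 kcal/mol in electronic energy above the minimum at the reactant end of the path at B3LYP-D3(BJ)/def2-SVP in the gas phase. The blind forecast of 27.0 kcal/mol for the barrier in electronic energy above the minimum at the reactant end of the path at B3LYP-D3(BJ)/def2-SVP in the gas phase lies 4.2 kcal/mol over the calculated value.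

Beyond the saddle point, C8-C5 and C3-C6 again: 73% into the stretch of the path in which the bonds change, the electronic energy at B3LYP-D3(BJ)/def2-SVP in the gas phase stands at 6.1 kcal/mol above the minimum at the reactant end of the path; C8-C5 is 1.95 Å long (bond order 0.77), C3-C6 is 1.93 Å long (0.76). The point at 73% of that stretch is not the path's end: its energy stands 45.0 kcal/mol above the minimum at the product end of the path. The calculation finds a -38.9 kcal/mol reaction energy in electronic energy between the minima at the two ends of the path at B3LYP-D3(BJ)/def2-SVP in the gas phase.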